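The ring of atoms in which the bonds change has five members at the saddle point of the step `CC(C)/[CH:7]=[S+:9]/[O-:8].C1CC1[C:5]#[CH:6]>>CC(C)[C@@H:7]1[S:9][O:8][C:5](C2CC2)=[CH:6]1`, and it runs C7, S9, O8, C5, C6 and back to C7. Three of these atoms belong to `CC(C)/[CH:7]=[S+:9]/[O-:8]` and two to `[CH:6]#[C:5]C1CC1`. In the sulfur-bearing partner, C7 carries a hydrogen and an isopropyl group and is drawn doubly bonded to S9; S9 carries a formal positive charge and is singly bonded to O8, which carries a formal negative charge. The two ends of this open chain of three atoms are C7 and O8. In the other partner the triple bond runs between C5 and C6: C5 bears the cyclopropyl group and C6 bears a hydrogen. Which end meets which? The product answers that as drawn: C7 is joined to C6 and O8 to C5, so the cyclopropyl group stands on the carbon attached to oxygen and the isopropyl group on the carbon attached to sulfur. Two new bonds form, C7-C6 and O8-C5, and no bond breaks. As drawn, C7-S9 drops to a single bond, and C6-C5 goes from a triple bond to a double bond. The product is a five-membered ring with the sequence C7, S9, O8, C5, C6, in which S9 and O8 carry no formal charge. C7 is a stereocentre there, with hydrogen, the isopropyl group, S9 and C6 as its four substituents, and the product is drawn as one of its two mirror forms. The bonds of the cyclopropyl ring stand outside the list of those that change, and so do those of the isopropyl group. Both partners are neutral overall, and so is the product. How high is the barrier to this closure?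

No structure was relaxed in a solvent: each number there rests on single points at the gas-phase geometries and is set against the gas phase; energies are electronic, at B3LYP-D3(BJ)/def2-SVP, the barrier counted from the complex of the two partners; 0.5 kcal/mol or less counts as about the same. The calculation finds for this step a barrier of 17.8 kcal/mol in the gas phase. In the conductor-like model acetonitrile raises the barrier by 0.4 kcal/mol and toluene raises it by 0.3 kcal/mol: both count as about the same as in the gas phase. In SMD acetonitrile raises the barrier by 0.1 kcal/mol and toluene lowers it by 0.1 kcal/mol: both count as about the same as in the gas phase. Which of the two continuum models is used, the conductor-like one or SMD, moves the barrier by no more than 0.5 kcal/mol for either solvent. The two substituents, on C7 and on C5, stand outside the ring of reacting atoms. By charge is meant the IAO charge. The labelled atoms are C7, S9 and O8 of the one partner and C5 and C6 of the other: at them C7-C6 and O8-C5 form, C7-S9 drops to a single bond, C6-C5 goes from a triple to a double bond, and S9-O8 is drawn single on both sides. The labelled atoms bear 0.32 e less charge, whatever its sign, at the transition state than at the reactant end of the path. Take 100 steps computed alike whose labelled atoms bear over 0.10 e less charge, signs aside, at the transition state: acetonitrile in the conductor-like model lowers the barrier in 30 of them, leaves it about the same in 35 and raises it in 35; this step is among the 35 with about the same barrier; in SMD acetonitrile leaves this step's barrier about the same. With the geometries unchanged, a better level, ωB97M-V/def2-TZVP, gives this step a gas-phase barrier of 25.0 kcal/mol.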